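Start with what the drawing alone allows. In the reactant `C=[CH:4][N:7](C)N[N:9]=[O:8]` the atom N7 carries three things: a methyl group, the vinyl carbon C4, and an unlabelled nitrogen that bears a hydrogen. That same nitrogen is bonded to N9, and N9 is drawn with a double bond to the terminal oxygen O8. C4 is the inner carbon of the vinyl group, with a methylene end next to it. In the product `C=[CH:4][O:8][n:9]1[nH][n:7]1C` the three nitrogens make a ring of three atoms, the methyl group is still on N7, and the vinyl group now hangs on O8.

Reading one drawing against the other gives the list of changes. N7-N9 forms, and this is the bond that shuts the small ring. C4-O8 forms, which puts the vinyl carbon on oxygen. N7-C4 breaks. N9-O8 drops to a single bond. The reacting atoms C4, N7, N9 and O8 form a ring of four atoms at the transition state.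

A drawing says nothing on timing or cost, and a sceptic has to ask for both. Which of these bonds moves when? Where on the path does the transition state lie? How high is it?

Two conventions are needed to make any answer readable. On energies: energies are given in electronic energy at B3LYP-D3(BJ)/def2-SVP in the gas phase, unless something else is named, and a barrier is counted from the minimum at the reactant end of the path. On bonding: by bond order is meant the Wiberg bond order in the IAO basis.

Begin at the reactant end and look at the two contacts that are to become bonds, and at the link from N7 to the vinyl carbon. In the calculation, at 1% of the stretch of the path in which the bonds change the electronic energy at B3LYP-D3(BJ)/def2-SVP in the gas phase is 32.8 kcal/mol above the minimum at the reactant end of the path, with C4-O8 at 2.49 Å (bond order 0.02), N7-N9 at 2.05 Å (0.17), N7-C4 at 1.39 Å (1.11).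

What has to be known next is the sequence. For the ring closure and the arrival of carbon on oxygen, along the path N7-N9 changes before C4-O8. For the ring closure and the departing vinyl group, along the path N7-C4 lags behind N7-N9. And the remaining pair? Along the path C4-O8 and N7-C4 change together.

Now the place of the top. The computed path says that the transition state comes at 64% of the stretch of the path in which the bonds change. The atoms to inspect there are again C4, between its old partner N7 and its new partner O8, and the pair of nitrogens: at 64% of the stretch of the path in which the bonds change the electronic energy at B3LYP-D3(BJ)/def2-SVP in the gas phase is 99.6 kcal/mol above the minimum at the reactant end of the path, with C4-O8 at 1.79 Å (bond order 0.52), N7-N9 at 1.43 Å (0.93), N7-C4 at 1.76 Å (0.58).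

How firm is that height? The geometry's own method yields a 99.6 kcal/mol barrier in electronic energy above the minimum at the reactant end of the path at B3LYP-D3(BJ)/def2-SVP in the gas phase. A second energy evaluation on the same geometries returns a 91.9 kcal/mol barrier in electronic energy above the minimum at the reactant end of the path at ωB97M-V/def2-TZVP//B3LYP-D3(BJ)/def2-SVP in the gas phase.

What remains is the product end, where the question is how much of the link between N7 and C4 is left and where the two new bonds stand: at 97% of the stretch of the path in which the bonds change the electronic energy at B3LYP-D3(BJ)/def2-SVP in the gas phase is 72.6 kcal/mol above the minimum at the reactant end of the path, with C4-O8 at 1.43 Å (bond order 0.94), N7-N9 at 1.40 Å (0.99), N7-C4 at 2.10 Å (0.12).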